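In `C[C:2]#[C:4]C.c1ccc2c(c1)O[B:7]([Br:5])O2>>C/[C:2](=[C:4](\C)[Br:5])[B:7]1Oc2ccccc2O1` two bonds have to be made, C2-B7 and C4-Br5, and one has to be broken, B7-Br5. C2-C4 is drawn triple on the left and double on the right. Each of C2 and C4 keeps its methyl group, and B7 keeps its two oxygens. The step drawn here, read from left to right, is a haloboration of an alkyne, boron and the halogen adding to one side over four centres.

How high is the climb to the saddle point of this step, and what does that number count? One saddle point can carry several such numbers, so the kind of energy, the zero and the level all have to be named. What follows is electronic energy at ωB97M-V/def2-TZVP on geometries from B3LYP-D3(BJ)/def2-SVP in the gas phase wherever nothing else is named, with each barrier counted from the separated molecules. The calculation gives a barrier in electronic energy above the separated molecules at ωB97M-V/def2-TZVP//B3LYP-D3(BJ)/def2-SVP in the gas phase that comes to 23.1 kcal/mol.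

What do the vibrations of the molecules do to that figure? The zero-point energy is the first thing to bring in. With it, the step has a barrier in electronic energy with zero-point energy above the separated molecules at ωB97M-V/def2-TZVP//B3LYP-D3(BJ)/def2-SVP in the gas phase that comes to 23.4 kcal/mol. Going from electronic energy to electronic energy with zero-point energy at B3LYP-D3(BJ)/def2-SVP in the gas phase moves the barrier, counted from the separated molecules, by 0.3 kcal/mol, which counts as about the same.

Does the figure stay where it is in enthalpy? The step shows a barrier in enthalpy above the separated molecules at ωB97M-V/def2-TZVP//B3LYP-D3(BJ)/def2-SVP in the gas phase that comes to 22.8 kcal/mol. Going from electronic energy to enthalpy at B3LYP-D3(BJ)/def2-SVP in the gas phase moves the barrier, counted from the separated molecules, by 0.3 kcal/mol, which counts as about the same.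

And in free energy? The harmonic treatment brings a barrier in free energy (harmonic, 1 atm) above the separated molecules at ωB97M-V/def2-TZVP//B3LYP-D3(BJ)/def2-SVP in the gas phase that comes to 35.6 kcal/mol. Going from electronic energy to free energy (harmonic, 1 atm) at B3LYP-D3(BJ)/def2-SVP in the gas phase raises the barrier, counted from the separated molecules, by 12.5 kcal/mol.

What changes with the treatment of the soft vibrations? The treatment of low modes after Grimme gives each vibration an entropy between that of a harmonic oscillator and that of a free rotor, the closer to the rotor the softer the vibration, and it leaves zero-point energy and enthalpy harmonic. Applied to this saddle point, it brings a barrier in free energy (low modes after Grimme, 1 atm) above the separated molecules at ωB97M-V/def2-TZVP//B3LYP-D3(BJ)/def2-SVP in the gas phase that comes to 35.6 kcal/mol. Going from electronic energy to free energy (low modes after Grimme, 1 atm) at B3LYP-D3(BJ)/def2-SVP in the gas phase raises the barrier, counted from the separated molecules, by 12.5 kcal/mol.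

What does the standard state do? Taken to the other standard state, the harmonic treatment brings a barrier in free energy (harmonic, 1 M) above the separated molecules at ωB97M-V/def2-TZVP//B3LYP-D3(BJ)/def2-SVP in the gas phase that comes to 33.7 kcal/mol. Going from electronic energy to free energy (harmonic, 1 M) at B3LYP-D3(BJ)/def2-SVP in the gas phase raises the barrier, counted from the separated molecules, by 10.6 kcal/mol. The low modes after Grimme bring a barrier in free energy (low modes after Grimme, 1 M) above the separated molecules at ωB97M-V/def2-TZVP//B3LYP-D3(BJ)/def2-SVP in the gas phase that comes to 33.7 kcal/mol. Going from electronic energy to free energy (low modes after Grimme, 1 M) at B3LYP-D3(BJ)/def2-SVP in the gas phase raises the barrier, counted from the separated molecules, by 10.6 kcal/mol.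

What happens when the geometries stay as they are and only the level changes? With the saddle point and the minima on both sides kept as optimised at B3LYP-D3(BJ)/def2-SVP, the barrier in electronic energy above the separated molecules in the gas phase comes to 18.1 kcal/mol at B3LYP-D3(BJ)/def2-SVP, 24.9 kcal/mol at B3LYP/6-31G(d), 21.2 kcal/mol at B3LYP-D3(BJ)/def2-TZVP, 18.8 kcal/mol at PBE0-D3(BJ)/def2-TZVP and 23.1 kcal/mol at ωB97M-V/def2-TZVP. Each other level can also be held against the level of the geometries. In electronic energy in the gas phase, the change from B3LYP-D3(BJ)/def2-SVP to B3LYP/6-31G(d)//B3LYP-D3(BJ)/def2-SVP raises the barrier, counted from the separated molecules, by 6.8 kcal/mol. In electronic energy in the gas phase, the change from B3LYP-D3(BJ)/def2-SVP to B3LYP-D3(BJ)/def2-TZVP//B3LYP-D3(BJ)/def2-SVP raises the barrier, counted from the separated molecules, by 3.1 kcal/mol. In electronic energy in the gas phase, the change from B3LYP-D3(BJ)/def2-SVP to PBE0-D3(BJ)/def2-TZVP//B3LYP-D3(BJ)/def2-SVP moves the barrier, counted from the separated molecules, by 0.7 kcal/mol, which counts as about the same.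

Where does the step lead? The step has a -10.9 kcal/mol reaction energy in electronic energy between the minima at the two ends of the path at B3LYP-D3(BJ)/def2-SVP in the gas phase. The path has a -9.9 kcal/mol reaction energy in electronic energy between the minima at the two ends of the path at ωB97M-V/def2-TZVP//B3LYP-D3(BJ)/def2-SVP in the gas phase.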